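`C[C:7]#[CH:8].C1CC1[S:5][OH:6]>>C/[CH:7]=[CH:8]/[S@:5](C1CC1)=[O:6]`

`C[C:7]#[CH:8].C1CCC([S:5][OH:6])C1>>C/[CH:7]=[CH:8]/[S@:5](C1CCCC1)=[O:6]`

Read from left to right, both reactions drawn here are of one class: each is a syn addition of a sulfenic acid to an alkyne over five centres, giving the vinyl sulfoxide.

The alkyne is the same in the cyclopropyl member and the cyclopentyl member: propyne, in which a triple bond joins C7, bearing the methyl group, to the terminal carbon C8, bearing one hydrogen. The reacting atoms of the partner are also the same in both members: each partner is a sulfenic acid in which S5 is bonded to O6, and O6 carries H6. In both reactions, C7-H6 forms, C8-S5 forms and O6-H6 breaks, all in the same step. The C7-C8 bond is drawn triple in the alkyne and double in the product, and the bond between S5 and O6 is drawn single in the acid and double in the product. One group is changed: the saturated ring on S5, which has three carbon atoms in the cyclopropyl member and five in the cyclopentyl member. A ring carbon is bonded directly to S5, an atom at which a new bond forms. The products are vinyl sulfoxides. In each, C7 carries the methyl group and the former H6, C8 carries S5 and its original hydrogen, and S5 carries O6 and the ring. The methyl group and S5 stand trans across the C7-C8 double bond as drawn.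

Two barriers that lie 1.0 kcal/mol or less apart count as too close to call; the two barriers have the same kind of zero: the separated molecules; the energies at both levels rest on the geometries optimised at B3LYP-D3(BJ)/def2-SVP; electronic energy and the gas phase apply to every barrier here. At M06-2X/def2-TZVP, the cyclopropyl member has a barrier of 19.2 kcal/mol and the cyclopentyl member one of 17.7 kcal/mol; the gap is 1.5 kcal/mol, and the lower barrier is the cyclopentyl member's. At ωB97M-V/def2-TZVP one finds a barrier of 19.0 kcal/mol for the cyclopropyl member and of 17.0 kcal/mol for the cyclopentyl member: the two lie 2.0 kcal/mol apart, and the cyclopentyl member has the lower barrier. With the change of level the cyclopropyl member's barrier moves by -0.2 kcal/mol and the cyclopentyl member's by -0.7 kcal/mol; taken as the cyclopentyl member's barrier less the cyclopropyl member's, the gap is -1.5 kcal/mol at M06-2X/def2-TZVP and -2.0 kcal/mol at ωB97M-V/def2-TZVP, a move of 0.5 kcal/mol. Over 279 counted pairs, made of 200 reactions of this class, the sizes of the moves have these medians: 0.7 kcal/mol for a barrier, 0.2 kcal/mol for a gap; for eight of ten gaps the move is 0.5 kcal/mol or less; where the gap is called at M06-2X/def2-TZVP, in 136 pairs, the order holds at ωB97M-V/def2-TZVP in 125, turns in none and is too close to call in 11; this pair is one of those counted. If a further pair of this class is in question, the gap at ωB97M-V/def2-TZVP is estimated as the gap at M06-2X/def2-TZVP, plus or minus 0.5 kcal/mol in eight cases of ten; against a gap's 0.2 kcal/mol, a barrier's own median move is 0.7 kcal/mol: twice as much or more; these numbers leave aside how near either level comes to the truth. For this pair the gap's move is 0.5 kcal/mol: within the 0.5 kcal/mol that covers eight cases of ten; the order of the two holds, with the cyclopentyl member the lower at M06-2X/def2-TZVP as at ωB97M-V/def2-TZVP.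

How often such an estimate holds was counted on some computed cases of the class; for further cases it may hold less often.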